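Note to self, reading the groups off `CC(C)c1ccccc1[C:7]1=[CH:4][C:9](=[O:1])[C:2](=[O:10])[O:5]1>>CC(C)c1ccccc1[C:7]([CH:4]=[C:9]=[O:1])=[O:5].[C-:2]#[O+:10]`: C7 carries a phenyl ring with an isopropyl group in the ortho position, and C7 is also bonded to the ring oxygen O5. As drawn, from left to right, this step is a loss of carbon monoxide from a furan-2,3-dione to an alpha-oxoketene.

The reactant's heterocycle is a five-membered ring of four carbons and one oxygen. Going round it: C7, then C4, C9, C2, O5, and back to C7. C4 carries the only hydrogen on the ring and is doubly bonded to C7. C9 and C2 are neighbouring carbonyl carbons, C9 with O1 and C2 with O10. C2 is also bonded to O5, and these two atoms are the ester linkage of the ring. The isopropylphenyl group stands on the far side of the ring from that linkage's carbonyl, with C7 between it and O5.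

Two bonds break: O5-C2 and C2-C9. These are the two ring bonds at C2, and C2 ends up with O10 as carbon monoxide, drawn with a formal negative charge on C2 and a formal positive charge on O10. C2-O10 is drawn double on the left and triple on the right. O5-C7 rises to a double bond, which leaves a ketone at C7 that still carries the aryl group. C4-C7 drops to a single bond and C9-C4 rises to a double bond. With O1 still on C9, the chain of C4, C9 and O1 is the ketene end of the product, and C4 keeps its hydrogen. No new sigma bond appears as drawn, no hydrogen moves, and one molecule gives two. The heterocycle is gone; the aryl ring and its isopropyl group are drawn the same on both sides.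

Both barriers count from the reactant at its lowest located minimum, at B3LYP-D3(BJ)/def2-SVP in the gas phase, with geometries and harmonic frequencies of that level; in this class one molecule passes through the saddle point. Zero-point energy is what a molecule's vibrations keep at absolute zero; a barrier takes in its change from starting point to saddle point. A correction of -2.9 kcal/mol leads from 28.0 kcal/mol in electronic energy to 25.1 kcal/mol with zero-point energy. 313 reactions counted for the class: a median correction of -2.8 kcal/mol, four in five between -3.0 kcal/mol and -2.5 kcal/mol. Among these reactions a correction of -2.8 kcal/mol brought the electronic barrier to the one with zero-point energy, within a margin of 0.3 kcal/mol, in at least four cases in five. 28.0 kcal/mol less 2.8 kcal/mol leaves 25.2 kcal/mol; computed: 25.1 kcal/mol; the gap, 0.1 kcal/mol, lies inside the margin.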